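The forecaster thought of the pyridone as a shuttle with two working ends on seeing this reaction: `C=C1CCCC[C@]23N(C)c4cc(C)cc(C)c4[C@]12CC[N@H+:8]3[C@:7](Oc1ccccc1)(OC(C)(C)C)[O-:11].c1[c:3](=[O:5])[nH:6]ccc1>>O([C@:7](OC(C)(C)C)([N:8]1[C@]23[C@@](C(=C)CCCC3)(c3c(N2C)cc(cc3C)C)CC1)[OH:11])c1ccccc1.[n:6]1[c:3]([OH:5])cccc1`.

On the left stands the substrate, a large polycyclic frame. Its nitrogen N8 carries H8 and a positive charge, and N8 is bonded to C7. That carbon bears O11, which has a negative charge, along with a phenoxy group and a tert-butoxy group. Beside it lies the pyridone, a six-membered ring with H6 on the ring nitrogen N6 and O5 doubly bonded to C3. On the right, the former H6 sits on O11 and the former H8 sits on O5, and N8 carries no charge. Two bonds form, O11-H6 and H8-O5, and two break, N8-H8 and N6-H6. No bond between heavy atoms forms or breaks in the drawing.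

What happens here is a proton relay through 2-pyridone which converts a zwitterionic tetrahedral adduct into the neutral one.

The forecaster reasoned that the separated charges would be poorly stabilized in the gas phase. It expected neutralization to be strongly downhill. It also expected the two reactants to lie tight together, with short contacts between them. The step should then cost only what it takes to reorganize those contacts and to move the two protons in a coordinated way.

The forecaster judged O11 to be the strongest base present, and it thought the N6-H6 bond fairly acidic. It reasoned that H6 should therefore move first. The forecaster assumed that H8 on N8 would be slow to go to O5 until O5 gained negative charge. It pictured the saddle point with H6 mostly on O11 and H8 beginning to move or in flight. The forecaster concluded that the basicity of O11 would put H6 past the midpoint. It expected O11-H6 to be nearly formed and N6-H6 to be stretched.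

Now for the calculation. Energies and structures were computed with OrbMol v2, a neural network potential. Gas-phase electronic energy is meant, measured from the path's first minimum; at the start of the path the molecules lie together as a single complex.

The step has a 7.8 kcal/mol barrier. The blind guess of 3.0 kcal/mol for the barrier ended up 4.8 kcal/mol too low. Only one starting arrangement and conformer of the partners was followed.

Next come the geometries, beginning with the two outer pictures. The reactant side has N8-H8 at 1.04 Å at the reactant end and N6-H6 measuring 1.04 Å at the start of the path. The product side has O11-H6 at 1.00 Å at the path's product end and H8-O5 measuring 1.00 Å at the product end of the path.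

Between these two pictures lies the saddle point, and here the bonds can be read by their strength as well as by their length. The Wiberg bond orders stem from GFN2-xTB. The two carbon-oxygen bonds next to the moving protons show a C7-O11 bond order of 1.07 at the transition state and an O5-C3 bond order of 1.29.

Take the two bonds forming to oxygen. The saddle point carries an O11-H6 bond order of 0.69 and an H8-O5 bond order of 0.38. O11-H6 in the transition state, 1.04 Å, is shorter than H8-O5, 1.28 Å. The blind forecast of 1.12 Å for O11-H6 in the transition state came out 0.08 Å too long.

That leaves the two bonds breaking at nitrogen. Here the saddle point carries an N8-H8 bond order of 0.50 and an N6-H6 bond order of 0.17. N8-H8 in the transition state, 1.23 Å, is shorter than N6-H6, 1.57 Å. The blind guess of 1.38 Å for N6-H6 at the saddle point was 0.19 Å too short. The potential mimics ωB97M-V/def2-TZVPD. To match DFT on like steps, the energy of the saddle point was lowered by three tenths of a kcal/mol. Zero-point energy is not part of the electronic energies, while a hydrogen moves in this step.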